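Two new bonds have to be made between `Fc1ccc([C:2]#[N+:7][O-:9])cc1` and `C/[CH:3]=[CH:4]/Br`, one from C2 and one from O9, and the fork lies in which alkene carbon each of them meets. The three atoms C2, N7 and O9 of the first molecule carry a formal positive charge on N7 and a formal negative charge on O9. In the second molecule C3 bears the methyl group and C4 bears the bromine atom. On the bromo-bearing carbon at oxygen path C2-C3 forms and O9-C4 forms, which gives `C[C@@H:3]1[C:2](c2ccc(F)cc2)=[N:7][O:9][C@H:4]1Br`. On the bromo-bearing carbon at carbon path C2-C4 forms and O9-C3 forms, which gives `C[C@@H:3]1[O:9][N:7]=[C:2](c2ccc(F)cc2)[C@H:4]1Br`. Each product is a five-membered ring that keeps the fluorophenyl group on C2. In both products the triple bond C2-N7 drops to a double bond, and the alkene double bond between C3 and C4 drops to a single bond. The bonds that change are thus of the same kind in the two paths, and only the partners of C2 and O9 are exchanged. Three questions are open. How close have the reacting ends come at each saddle point? How evenly do the bonds change there? How high is each barrier?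

In both paths the reacting atoms form a ring of five atoms at the transition state. The optimised saddle point of the one orientation shows lengths of 2.17 Å for C2-C3 and 2.35 Å for O9-C4 at the transition state of the bromo-bearing carbon at oxygen path. That of the other orientation has lengths of 2.21 Å for C2-C4 and 2.29 Å for O9-C3 at the transition state of the bromo-bearing carbon at carbon path. Distances alone do not tell how much bonding is present, and a measure of bonding is needed; by bond order is meant the Wiberg bond order in the IAO basis, at B3LYP-D3(BJ)/def2-SVP. On this measure, the mean share of their change in bond order that the two forming bonds have made at the transition state of the bromo-bearing carbon at oxygen path, 27%, and that at the transition state of the bromo-bearing carbon at carbon path, 28%, are about the same. As for the position along the path, the transition state is early in both paths. The second question concerns the evenness of the changes in the five-atom ring, and here the calculation finds that the synchronicity at the transition state of the bromo-bearing carbon at oxygen path, 0.78, is smaller than that at the transition state of the bromo-bearing carbon at carbon path, 0.90.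

The energies come next, and a convention is needed for them: barriers are counted from the separated molecules; unless something else is named they are given in electronic energy, in the gas phase, at ωB97M-V/def2-TZVP//B3LYP-D3(BJ)/def2-SVP. What does ring closure release in each orientation? For the two products, the reaction energy in electronic energy between the separate, relaxed molecules of the two sides at ωB97M-V/def2-TZVP//B3LYP-D3(BJ)/def2-SVP in the gas phase on the bromo-bearing carbon at oxygen path, -52.4 kcal/mol, and that on the bromo-bearing carbon at carbon path, -51.5 kcal/mol, are about the same. The barriers are taken from the common zero of the two starting molecules, and the computed result is that going from the bromo-bearing carbon at oxygen path to the bromo-bearing carbon at carbon path lowers the barrier in electronic energy above the separated molecules at ωB97M-V/def2-TZVP//B3LYP-D3(BJ)/def2-SVP in the gas phase by 1.5 kcal/mol, from 15.8 kcal/mol to 14.3 kcal/mol. The verdict on the fork is that the bromo-bearing carbon at carbon path is favoured over the bromo-bearing carbon at oxygen path, of the paths computed. How does the comparison look at the level at which the geometries themselves were optimised? There, the barrier in electronic energy above the separated molecules at B3LYP-D3(BJ)/def2-SVP in the gas phase on the bromo-bearing carbon at carbon path, 9.4 kcal/mol, is lower than that on the bromo-bearing carbon at oxygen path, 11.0 kcal/mol.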